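I begin with the drawing: `COC(=O)[C:4](C)=[N+:8]=[N-:9].Br[C:2]#[CH:6]>>COC(=O)[C@:4]1(C)[N:8]=[N:9][CH:6]=[C:2]1Br`. On the left, the carbon C4 of `COC(=O)[C:4](C)=[N+:8]=[N-:9]` has no hydrogen. Besides N8 it carries two groups: a methyl group and a methyl ester, whose carbonyl carbon is bonded straight to C4. The chain C4-N8-N9 is drawn with two double bonds, with a formal plus charge on N8 and a formal minus charge on the end nitrogen N9. The alkyne `[CH:6]#[C:2]Br` has just two carbons: C2 carries a bromine atom and C6 carries a hydrogen atom. Neither the ester nor the methyl group sits on the alkyne, and the bromine is the one substituent there.

The step drawn here, read from left to right, is a 1,3-dipolar cycloaddition of a diazo compound to an alkyne.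

Going from left to right, two bonds form. C4-C2 forms between the carbon with the ester and methyl groups and the carbon with the bromine. N9-C6 forms between the end nitrogen and the carbon with the hydrogen. Of the two ways of joining these ends, the drawing takes the one that places the bromine-bearing carbon on C4. C4-N8 drops to a single bond. C2-C6 is drawn as a triple bond on the left and as a double bond on the right. N8-N9 is drawn as a double bond on both sides of the arrow, and the two formal charges are absent on the right. No bond is drawn as breaking.

As drawn, the product `COC(=O)[C@:4]1(C)[N:8]=[N:9][CH:6]=[C:2]1Br` has a five-membered ring of three carbons and two adjacent nitrogens. In that product C4 has four different neighbours: the ester carbon, the methyl carbon, N8 and C2. It is drawn with one definite configuration. C2 still holds its bromine and C6 still holds its hydrogen, and the two of them are joined by the remaining double bond of the ring.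

At the saddle point the reacting atoms C4, N8, N9, C6 and C2 form a ring of five atoms. From that saddle point the path was followed down to both ends.

At B3LYP-D3(BJ)/def2-SVP in the gas phase: electronic energies, counted from the complex of the two partners; a bond's progress is the share made of its change in Wiberg bond order between the path's two ends. 18.2 kcal/mol up to the saddle point, -45.6 kcal/mol from end to end of the path. At the saddle point C4-C2 measures 2.29 Å (bond order 0.27) and N9-C6 measures 2.25 Å (bond order 0.28). There the two forming bonds have come 26% of their way on the mean; in its class, 233 steps computed alike, the median is 27% and eight of ten lie between 23% and 30%: this step lies inside that span. Cut in two at their median reaction energy, -44.0 kcal/mol, these steps part so: the more downhill half has its saddle points at a median of 25%, the other half at 28%: in this class the bonds have come less far at the saddle points of the more downhill steps; this step is of the more downhill half. Over 87 classes computed alike the classes' saddle points lie at a median of 27% in the most downhill third of the classes, by their median reaction energies (-107.9 kcal/mol to -31.5 kcal/mol), of 39% in the middle third and of 51% in the third at the uphill end (-9.5 kcal/mol to +39.7 kcal/mol); this step's class, at -44.0 kcal/mol, stands in the first third; for related steps textbooks know this direction, the more downhill the earlier the saddle point, as the Hammond postulate. On a next step of this step's class allow for 4 points to either side of the class's median: eight of ten or more of its steps lie within that; less far the more downhill that next step is.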